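The azide `COC[N:6]=[N+:4]=[N-:1]` carries a methoxymethyl group on N6, one end of its chain of three nitrogens, while the other end, N1, bears no substituent. The alkyne `COC(=O)OC[C:2]#[CH:9]` has a hydrogen on its terminal carbon C9, and its inner carbon C2 bears a methylene group whose oxygen belongs to a methyl carbonate. The product is `COC[n:6]1[n:4][n:1][cH:9][c:2]1COC(=O)OC`, a five-membered triazole ring of three nitrogens and two carbons. The step drawn here, read from left to right, is a 1,3-dipolar cycloaddition of an azide to an alkyne. Two bonds are new on the product side, N6-C2 and N1-C9, and no bond is gone. N6-C2 joins the two atoms that bear substituents, so the methoxymethyl group and the methylene carbonate arm stand on adjacent ring atoms. N1-C9 joins the two unsubstituted ends, and C9 carries the one hydrogen on the ring. In a drawing of the ring with localised bonds, N6-N4 drops to a single bond, and C2-C9, a triple bond in the alkyne, is a double bond. The azide is drawn with a positive formal charge on N4 and a negative one on N1; the product is drawn with no formal charges. A reaction energy is the difference between the separate, relaxed molecules of the two sides; all energies are electronic energies in the gas phase; only the level of the energy changes: the geometries are those of B3LYP-D3(BJ)/def2-SVP. This step's reaction energy reads -71.7 kcal/mol at B3LYP/def2-SVP and -80.6 kcal/mol at B3LYP-D3(BJ)/def2-SVP: the reaction energy shifts by -8.9 kcal/mol. Among the 427 steps counted for this class, the median shift is -6.7 kcal/mol, with eight of ten between -8.2 kcal/mol and -5.3 kcal/mol; this step is among those counted and lies under that span. As to a further step of the class, the estimate of the reaction energy at B3LYP-D3(BJ)/def2-SVP is the value at B3LYP/def2-SVP less 6.7 kcal/mol, give or take 1.5 kcal/mol (how far the span above reaches from its median); that margin is on the change of level alone. Applied to this step, the rule turns -71.7 kcal/mol into -78.4 kcal/mol (less 6.7 kcal/mol), where B3LYP-D3(BJ)/def2-SVP gives -80.6 kcal/mol, 2.2 kcal/mol away, outside the margin.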